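Let us start with what the forecaster could see, and what not. It had the two drawn structures, the list of bonds that change, the method and the medium. It had no number from the calculation. On the board, partner A is `O=c1[cH:9][cH:4][cH:7][cH:2]o1`, which bears C2, C4, C7 and C9, and partner B is `[CH2:6]=[C:8]1CC(=O)OC1=O`, which bears C6 and C8.

From the drawings alone we can read the following. Partner A offers four ring carbons in a row, C2, C7, C4 and C9, with C2 next to the ring oxygen and C9 next to the carbonyl carbon. Partner B offers the exocyclic double bond, with C6 as the methylene end and C8 as the ring carbon. C9-C6 forms and C2-C8 forms, so a new six-membered ring closes. C8 ends up as a spiro carbon shared with the anhydride ring, and the lactone group becomes a bridge.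

Now the forecaster's reasoning. The forecaster thought the two ends of the alkene were very unequal. It reasoned that C6 is open on all sides, while C8 would have to become fully substituted. The forecaster argued that the anhydride carbonyl should polarise the alkene so that C6 would accept a bond most readily. It thought that pairing C2 with C8 should work against that bond. The forecaster therefore expected C9-C6 to be the shorter contact at the saddle point and C2-C8 the longer one. For the barrier, the forecaster judged partner A to be a reluctant diene that would have to give up some ring stabilisation. It reasoned that partner B should pay a price at C8, and that counting from the complex would remove part of the cost of bringing two molecules together. It expected a fairly high barrier. The forecaster concluded that the overall degree of bonding should place the transition state roughly midway.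

We turn to what the calculation gives, geometry before energy. The saddle point has 2.06 Å for C9-C6 and 2.32 Å for C2-C8 at the transition state, and it carries a single imaginary frequency of 490i cm-1. On the shape of the path, the path runs in one stage. For the bonding we need a convention: the charges are IAO charges and the bond orders are of Wiberg's kind, in the IAO basis, at B3LYP-D3(BJ)/def2-SVP. Among the forming bonds, the bond order of C9-C6 at the transition state, 0.48, is larger than that of C2-C8, 0.31. Expressed as progress, on average the two forming bonds stand at 42% of their change in bond order at the transition state. The calculation also gives a synchronicity of 0.80 at the transition state.

Next, how high is the climb? A word on the bookkeeping: what follows is free energy (harmonic, 1 atm) at ωB97X-D/def2-SVP on geometries from B3LYP-D3(BJ)/def2-SVP in the gas phase wherever nothing else is named, with each barrier counted from the complex of the two partners. The calculation gives a barrier of 29.3 kcal/mol in free energy (harmonic, 1 atm) above the complex of the two partners at ωB97X-D/def2-SVP//B3LYP-D3(BJ)/def2-SVP in the gas phase. Beyond the saddle point it gives a reaction energy of -13.1 kcal/mol in free energy (harmonic, 1 atm) between the minima at the two ends of the path at ωB97X-D/def2-SVP//B3LYP-D3(BJ)/def2-SVP in the gas phase. We can also ask what each molecule pays to reach the saddle-point geometry. Here the 21.2 kcal/mol of electronic energy to distort partner A, the 13.4 kcal/mol of electronic energy to distort partner B and the electronic interaction energy of -23.2 kcal/mol between them add up to the barrier of 11.4 kcal/mol in electronic energy above the separated molecules at B3LYP-D3(BJ)/def2-SVP in the gas phase.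

Now we go through the guesses one at a time. On the contact at the methylene end, the blind forecast of 2.15 Å for C9-C6 at the transition state came out 0.09 Å too long, which counts as a hit. On the contact at the spiro carbon, the forecast of 2.50 Å for C2-C8 came out 0.18 Å too long. On the height of the climb, the blind forecast of 30.0 kcal/mol for the barrier in free energy (harmonic, 1 atm) above the complex of the two partners at ωB97X-D/def2-SVP//B3LYP-D3(BJ)/def2-SVP in the gas phase came out 0.7 kcal/mol too high, which counts as a hit. On where the saddle point lies along the path, the blind forecast that the transition state would be central holds: this is a central transition state.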